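Start at the reactant end of the path, with every bond still as drawn: `c1ccc([C:1]2=[CH:2][C@@H:3]3O[C@H:4]2[CH:7]=[CH:9]3)nc1>>[CH:9]#[CH:7].c1ccc(-[c:1]2[cH:4]o[cH:3][cH:2]2)nc1`. The step drawn here, read from left to right, is a retro-Diels-Alder loss of an alkyne from a 7-oxanorbornadiene to a furan.

Notes to self, reading the left side atom by atom. The reactant is bicyclic. C3 and C4 are the two bridgehead carbons, each carrying one hydrogen, and the ring oxygen joins them directly. Two carbon bridges also run between them: the double bond C1-C2 in one, the double bond C7-C9 in the other. Going round the carbons alone gives a six-membered ring: C1, C2, C3, C9, C7, C4. Going through the oxygen gives two five-membered rings. The ring of oxygen, C3, C2, C1 and C4 survives as the furan; the ring of oxygen, C3, C9, C7 and C4 is taken apart.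

Now the groups. The one substituent other than hydrogen is a pyridyl group on C1, joined through the pyridine carbon next to the ring nitrogen. C1 carries no hydrogen; C2, C7 and C9 carry one each. So the pyridyl group stands on the bridge that stays, and the bridge that leaves is unsubstituted. C1 is bonded directly to C4, while C2 stands between C1 and C3.

Now the changes. Two bonds break: C4-C7 and C3-C9. These are the two single bonds that tie the C7-C9 bridge to the bridgeheads. No bond forms as drawn; everything else is a change of order. C4-C1 rises to a double bond. C2-C3 rises to a double bond. C1-C2 drops to a single bond. C9-C7 goes from the double bond of the reactant to the triple bond of the departing acetylene. The two carbon-oxygen bonds at the bridgeheads stay in place. None of the pyridine ring's bonds changes, and the link from C1 to that ring stays a single bond as drawn.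

On the right side, C7 and C9 leave as acetylene, two carbons and two hydrogens with nothing else attached. The remaining ring is a furan: C3 and C4 are the carbons bonded to its oxygen, C1 and C2 the two beyond them, and the pyridyl group stays on C1. One molecule goes in, two come out.

At B3LYP-D3(BJ)/def2-SVP in the gas phase: electronic energies, counted from the minimum at the reactant end of the path; a bond's progress is the share made of its change in Wiberg bond order between the path's two ends. 36.6 kcal/mol up to the saddle point, +8.6 kcal/mol from end to end of the path. The saddle point in numbers: C4-C7 2.05 Å (bond order 0.44) and C3-C9 2.27 Å (bond order 0.34). On the mean the two breaking bonds have come 60% of their way at the saddle point; the 90 steps of its class computed alike show a median of 60%, eight of ten between 59% and 62%: this step lies at that median. Up to a reaction energy of +11.2 kcal/mol, their median, these steps make up the less uphill half, with saddle points at a median of 60%; the other half at 61%: within a point of each other: in this class the two halves do not part; this step is of the less uphill half. Beside two other classes computed alike, from the most downhill on, each with its median reaction energy and the median of how far the bonds have come at its saddle points: a 1,3-dipolar cycloaddition of a nitrile ylide to an alkyne, 46 steps: -91.5 kcal/mol, 16%; a four-electron ring opening of a 2H-oxete, 209 steps: -27.6 kcal/mol, 48%; this step's class, 90 steps: +11.2 kcal/mol, 60%. In this step's class the bonds have come within 2 points of the class's median in eight of ten or more of the steps: so much to allow for on a next step of the class.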